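In `FC(F)(F)[C:3](C(F)(F)F)=[O+:5][O-:2].CC(C)[OH:8]>>CC(C)[O:8][C:3](C(F)(F)F)(C(F)(F)F)[O:5][OH:2]`, the bonds to be made are C3-O8 and O2-H8, and the bond to be broken is O8-H8. The step drawn here, read from left to right, is an addition of the O-H bond of a single water or alcohol molecule across a carbonyl oxide, computed in the gas phase.

On the left stand two separate molecules. The carbonyl oxide `[O-:2][O+:5]=[C:3](C(F)(F)F)C(F)(F)F` is a neutral species drawn with two formal charges: a positive one on O5 and a negative one on the terminal atom O2. Its carbon C3 has three neighbours: O5, joined by a double bond, and the carbons of two trifluoromethyl groups. C3 bears no hydrogen. The alcohol `CC(C)[OH:8]` has its oxygen O8 bonded to H8 and to a carbon that bears two methyl groups and one hydrogen.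

On the right stands one molecule, `CC(C)[O:8][C:3]([O:5][OH:2])(C(F)(F)F)C(F)(F)F`, drawn with no formal charges. O8 now has two carbon neighbours, the isopropyl carbon and C3, and the new C3-O8 bond is the link between the two former molecules. C3-O5 drops to a single bond, and C3 carries four substituents: O8, O5 and the two trifluoromethyl groups. H8 passes from O8 to O2, and the new O2-H8 bond ends the chain in a hydroperoxide group. An isopropoxy group and that hydroperoxide group share the carbon C3 in the product.

The two levels differ in how the energy is computed, not in the structures: the geometries are those of B3LYP-D3(BJ)/def2-SVP; each reaction energy is taken between the separate, relaxed molecules of the two sides; electronic energies in the gas phase are used throughout. This step's reaction energy reads -65.2 kcal/mol at M06-2X/def2-TZVP and -62.8 kcal/mol at ωB97M-V/def2-TZVP, a shift of +2.4 kcal/mol. Within the class, over 124 counted steps, shifts run from +0.6 kcal/mol to +2.2 kcal/mol in eight cases of ten, with a median of +1.6 kcal/mol; this step, one of those counted, lies over that span. As to a further step of the class, its reaction energy at M06-2X/def2-TZVP plus 1.6 kcal/mol stands for the one at ωB97M-V/def2-TZVP, allowing 1.0 kcal/mol (how far that span reaches from its median); what the margin covers is the shift's spread among the counted steps, not the error of either level; 1.0 kcal/mol of margin on a median of 1.6 kcal/mol is more than half: what carries to a further step is the direction of the shift more than its size. For this step the rule yields -65.2 kcal/mol plus 1.6 kcal/mol, that is -63.6 kcal/mol; at ωB97M-V/def2-TZVP the calculation gives -62.8 kcal/mol; the two values lie 0.8 kcal/mol apart, inside the margin; without the median shift the two values lie 2.4 kcal/mol apart; a step beyond the span's end nearer the median can still lie inside the margin, which is the span's longer side.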